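I start with what is drawn. One partner is `O=CO`, labelled `O[CH:1]=[O:2]`. C1 carries a hydroxyl group and a double bond to O2. The other partner is `C/C=C\N`, labelled `C/[CH:7]=[CH:9]\N`. C7 carries a methyl group. C9 carries an amino group. C7 and C9 share a double bond. The product is `C[CH:7]1[CH:9](N)[O:2][CH:1]1O`, a ring of four atoms: C7, C1, O2 and C9.

Which bonds must change? C7-C1 forms. C9-O2 forms. C9-C7 drops to a single bond. C1-O2 drops to a single bond. The reacting atoms make a ring of four at the transition state.

Now the expectation, before any number. The forecaster reasoned that two double bonds could not close a ring of four atoms evenly. It reasoned that the amino group on C9 would push electron density onto C7. The forecaster pictured C1 as the site that would accept the attack. So C7-C1 was expected to change first, with charge expected to build on C9 and O2. Only then should O2 swing onto C9. The forecaster thought that no separate intermediate would exist without a solvent, so it expected a single transition state but two distinguishable stages. The forecaster argued that the hydroxyl group on C1 would make C1 a poorer target, and it expected the four-membered ring to add to the cost. The forecaster expected ring closure to come after the saddle point, so the transition state should sit centrally.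

Two conventions, then I walk the path. On energies: unless something else is named, an energy here is an electronic energy at B3LYP-D3(BJ)/def2-SVP in the gas phase, and a barrier is counted from the complex of the two partners. On bonding: the bond orders are of Wiberg's kind, in the IAO basis and the charges are IAO charges.

I look at the reactant end. Where do the two pairs of atoms stand there? The calculation gives this much: at 1% of the stretch of the path in which the bonds change the electronic energy at B3LYP-D3(BJ)/def2-SVP in the gas phase is 13.0 kcal/mol above the complex of the two partners, with C7-C1 at 2.34 Å (bond order 0.10), C9-O2 at 2.82 Å (0.02).

Next question: where is the top? On that, the blind forecast that the transition state would be central holds: judged by how far the bond changes have come, the transition state is central.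

How high is it? The calculation gives a barrier of 43.6 kcal/mol in electronic energy above the complex of the two partners at B3LYP-D3(BJ)/def2-SVP in the gas phase. On the same geometries it gives a barrier of 39.4 kcal/mol in electronic energy above the complex of the two partners at ωB97M-V/def2-TZVP//B3LYP-D3(BJ)/def2-SVP in the gas phase. On the height, the blind forecast of 30.0 kcal/mol for the barrier in electronic energy above the complex of the two partners at B3LYP-D3(BJ)/def2-SVP in the gas phase came out 13.6 kcal/mol too low.

Now I go past the top and watch the oxygen end of the ring. What has become of each new bond there? According to the calculation, at 73% of the stretch of the path in which the bonds change the electronic energy at B3LYP-D3(BJ)/def2-SVP in the gas phase is 32.1 kcal/mol above the complex of the two partners, with C7-C1 at 1.54 Å (bond order 0.94), C9-O2 at 2.01 Å (0.50).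

That leaves the sequence and the shape. On the sequence, the blind forecast that C7-C1 would change before C9-O2 along the path holds: along the path C7-C1 changes before C9-O2. On the shape, the forecast that the path would run in two stages does not hold: along the path the bonds change in one stage.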